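A: Whoever made the forecast could see the two structures and which bonds change, and could see no energy, no length and no bond order. The reaction as drawn is `C[O:8][C@H:9](C)[C@@H:7](C)[CH2:2]N>>C[O:8][C@@H:7](C)[C@H:9](C)[CH2:2]N`.

B: What can be read off the drawing?

A: In the reactant, C9 carries the methoxy group through O8, along with a methyl group. C7 carries a methyl group and C2, and C2 is the methylene end of the aminomethyl group. C7 and C9 are joined on both sides of the arrow. In the product O8 stands on C7 and C2 stands on C9. So C9-C2 and C7-O8 form, while C7-C2 and C9-O8 break.

B: And the forecaster's picture of that?

A: The forecaster pictured O8 and C2 trading places across the two carbons in one four-centre event. It reasoned that the two ends would be essentially equal in energy. A step like that should have a central transition state.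

B: And the cost?

A: The forecaster reasoned that two sigma bonds would largely break with no lone pair or pi system well placed to help. It expected a very costly step and guessed one figure for the barrier.

B: The lengths?

A: The forecaster assumed that a migrating alkyl carbon would sit bridged between C7 and C9. It reasoned that oxygen would bridge more tightly. It expected C7-O8 at the transition state to be shorter than C7-C2, and it guessed a value for each.

B: Now the calculation. What stands behind its energies?

A: What follows is electronic energy at ωB97M-V/def2-TZVP on geometries from B3LYP-D3(BJ)/def2-SVP in the gas phase wherever nothing else is named, with each barrier counted from the minimum at the reactant end of the path. The exchange of the two groups comes with a reaction energy of 0.0 kcal/mol in electronic energy between the minima at the two ends of the path at ωB97M-V/def2-TZVP//B3LYP-D3(BJ)/def2-SVP in the gas phase.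

B: How high is the climb?

A: The calculation arrives at a barrier in electronic energy above the minimum at the reactant end of the path at ωB97M-V/def2-TZVP//B3LYP-D3(BJ)/def2-SVP in the gas phase that comes to 99.0 kcal/mol. The blind forecast of 68.0 kcal/mol for the barrier in electronic energy above the minimum at the reactant end of the path at ωB97M-V/def2-TZVP//B3LYP-D3(BJ)/def2-SVP in the gas phase lies 31.0 kcal/mol under the calculated value.

B: Where do the two breaking bonds stand in the starting structure?

A: The starting structure has a C7-C2 distance of 1.54 Å at the reactant end of the path and a C9-O8 distance of 1.43 Å.

B: And at the transition state, C7-C2?

A: The optimised structure has a C7-C2 distance of 2.20 Å at the transition state. The forecast of 2.05 Å for C7-C2 is 0.15 Å shorter than the calculated value and counts as a hit.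

B: C7-O8?

A: The same structure has a C7-O8 distance of 2.23 Å. The forecast of 1.95 Å for C7-O8 is 0.28 Å shorter than the calculated value.

B: The other two bonds?

A: They appear as a C9-C2 distance of 2.20 Å and a C9-O8 distance of 2.23 Å. The final structure has a C9-C2 distance of 1.54 Å at the product end of the path and a C7-O8 distance of 1.43 Å. For what comes next, by bond order is meant the Wiberg bond order in the IAO basis, by charge the IAO charge, at B3LYP-D3(BJ)/def2-SVP.

B: How far has each bond come at the saddle point?

A: On the carbon side the structure shows a C9-C2 bond order of 0.31 at the transition state beside a C7-C2 bond order of 0.31. On the oxygen side it shows a C7-O8 bond order of 0.19 beside a C9-O8 bond order of 0.19. C7-C2 has covered 69% of the way to its product bond order, and C9-C2 has covered 31% of the way to its product bond order. C9-O8 has covered 82% of the way to its product bond order, and C7-O8 has covered 18% of the way to its product bond order.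

B: And the charges on the four atoms?

A: The calculation assigns O8 with a charge of -0.40 e at the reactant end of the path and O8 with a charge of -0.65 e at the transition state. Next come C2 with a charge of -0.12 e at the reactant end of the path and C2 with a charge of -0.19 e at the transition state. Then come C7 with a charge of -0.11 e at the reactant end of the path and C7 with a charge of 0.03 e at the transition state. The remaining atom appears as C9 with a charge of 0.10 e at the reactant end of the path and C9 with a charge of 0.03 e at the transition state.

B: And the sequence along the path?

A: The path runs in one stage. Along the path C7-C2 changes before C7-O8, and along the path C7-O8 lags behind C9-O8.

B: Where does the transition state sit overall?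

A: On average the four forming and breaking bonds stand at 50% of their change in bond order at the transition state. The blind forecast that the transition state would be central holds: the transition state is central.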